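Three groups stand on the carbon atoms that react here, and all three can be read off the structures as drawn. In the first molecule, `FC(F)(F)[C:9]#[N+:5][O-:1]`, a trifluoromethyl group is bonded to C9, the carbon end of the three-atom chain C9, N5, O1. C9 is joined to N5 by a triple bond and N5 to O1 by a single bond; N5 carries a formal positive charge and O1 a formal negative charge. O1, the oxygen end of the chain, bears no substituent.

The second molecule, `COC(=O)[C:3](Br)=[CH2:8]`, has a carbon-carbon double bond between C3 and C8. C3 bears a bromine atom and a methyl ester group, which is attached through its carbonyl carbon. C8 is a methylene end, with two hydrogens and no other group.

Two bonds form in this step, and none breaks. C9-C3 forms between the carbon end of the chain and the carbon that holds the bromine and the ester, while O1-C8 forms between the oxygen end of the chain and the methylene carbon. In the same step, C3-C8 drops to a single bond and C9-N5 drops from a triple to a double bond. N5 and O1 are joined by a single bond on both sides of the drawn reaction, and the formal charges of the first molecule are absent from the drawn product.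

The product, `COC(=O)[C@:3]1(Br)[C:9](C(F)(F)F)=[N:5][O:1][CH2:8]1`, is a five-membered ring that runs C3, C9, N5, O1, C8 and back to C3. The bromine atom and the methyl ester group both remain on C3, which now has four different substituents and is drawn with one configuration. The trifluoromethyl group remains on C9, next to C3 in the ring. C8 is the ring methylene between C3 and O1, and O1 is the ring oxygen, bonded to N5 and C8.

48 reactions that we have computed ourselves make up a card of this reaction's class: each, as drawn, a 1,3-dipolar cycloaddition of a nitrile oxide to an alkene, each with a path that joins its two ends; all of them are computed here along the path that bonds the substituted carbon of the alkene to the carbon end of the dipole, pair a nitrile oxide with a 1,1-disubstituted alkene, and vary in the group on the nitrile oxide's carbon and in the group on the acrylate carbon that bears the ester. At ωB97M-V/def2-TZVP//B3LYP-D3(BJ)/def2-SVP in the gas phase, all energies are electronic; a barrier counts from the separated molecules. The card's median barrier is 11.9 kcal/mol, and eight of ten of its barriers lie between 9.2 kcal/mol and 14.7 kcal/mol. The card's test on itself: each member is left out in turn and given the median of the others; the mean absolute error is 1.8 kcal/mol, and 58% of the estimates lie within two kcal/mol. For this reaction the estimate, the median of the other members, is 11.8 kcal/mol. Computed for this reaction itself, the barrier is 12.5 kcal/mol. Against the card's middle eight tenths this barrier lies inside the span. The estimate is 0.7 kcal/mol too low; this miss is smaller than the card's mean error, 1.8 kcal/mol. At the saddle point, for C9-C3 the card's middle eight tenths run from 2.20 Å to 2.29 Å, the card's estimate is 2.24 Å, the calculated length 2.24 Å; for O1-C8 the card's middle eight tenths run from 2.11 Å to 2.25 Å, the card's estimate is 2.20 Å, the calculated length 2.20 Å. As judged by how far its bonds have changed, the saddle point is early.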